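Take the drawing `Brc1ccc([C:6]#[N+:4][CH2-:9])cc1.CCN(C)[C:1]#[N:7]>>CCN(C)[C:1]1=[N:7][CH2:9][N:4]=[C:6]1c1ccc(Br)cc1` and look at which groups sit on the reacting atoms. C6 carries a bromophenyl ring and is triply bonded to N4. N4 holds the formal positive charge and leads on to C9, a methylene end with the formal negative charge. In the other partner, C1 carries an amino nitrogen with one ethyl and one methyl group, and N7 is the bare end of the cyano group. Two bonds form, C6-C1 and C9-N7. C1-N7 and C6-N4 are each a triple bond on the left and a double bond on the right. The product holds a five-membered ring.

As drawn, from left to right, this step is a 1,3-dipolar cycloaddition of a nitrile ylide to a cyano group.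

As someone deciding whether to try this pair, I want to know how high the barrier is. How much does that number depend on the level chosen? The saddle point and the minima on both sides were optimised at B3LYP-D3(BJ)/def2-SVP, and every other level here is a single point on those geometries. Energies are given in electronic energy at B3LYP-D3(BJ)/def2-SVP in the gas phase and a barrier is counted from the separated molecules, unless something else is named.

Two of the other levels change the basis set alone. With the first of them, set against B3LYP-D3(BJ)/def2-SVP, B3LYP-D3(BJ)/6-31G(d)//B3LYP-D3(BJ)/def2-SVP lowers the barrier, counted from the separated molecules, by 1.9 kcal/mol; both barriers are in electronic energy in the gas phase. With the second, set against B3LYP-D3(BJ)/def2-SVP, B3LYP-D3(BJ)/def2-TZVP//B3LYP-D3(BJ)/def2-SVP raises the barrier, counted from the separated molecules, by 2.2 kcal/mol; both barriers are in electronic energy in the gas phase.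

Three further levels bring in another functional, and one of these brings another basis set as well. Taking them in turn, set against B3LYP-D3(BJ)/def2-SVP, PBE0-D3(BJ)/def2-SVP//B3LYP-D3(BJ)/def2-SVP moves the barrier, counted from the separated molecules, by 0.8 kcal/mol: the two values count as about the same; both barriers are in electronic energy in the gas phase. Next, set against B3LYP-D3(BJ)/def2-SVP, ωB97M-V/def2-TZVP//B3LYP-D3(BJ)/def2-SVP raises the barrier, counted from the separated molecules, by 2.3 kcal/mol; both barriers are in electronic energy in the gas phase. The last of the three is this one: set against B3LYP-D3(BJ)/def2-SVP, ωB97X-D/def2-SVP//B3LYP-D3(BJ)/def2-SVP raises the barrier, counted from the separated molecules, by 2.0 kcal/mol; both barriers are in electronic energy in the gas phase.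

What, then, is the barrier itself at each of these levels? With the saddle point and the minima on both sides kept as optimised at B3LYP-D3(BJ)/def2-SVP, the barrier in electronic energy above the separated molecules in the gas phase comes to 5.6 kcal/mol at B3LYP-D3(BJ)/def2-SVP, 3.7 kcal/mol at B3LYP-D3(BJ)/6-31G(d), 7.8 kcal/mol at B3LYP-D3(BJ)/def2-TZVP, 4.8 kcal/mol at PBE0-D3(BJ)/def2-SVP, 7.9 kcal/mol at ωB97M-V/def2-TZVP and 7.6 kcal/mol at ωB97X-D/def2-SVP.

Now the two ends of the step, taken in the same order of levels. The starting point is a -67.4 kcal/mol reaction energy between the separate, relaxed molecules of the two sides, in electronic energy at B3LYP-D3(BJ)/def2-SVP in the gas phase. The two basis-set changes bring a -70.2 kcal/mol reaction energy between the separate, relaxed molecules of the two sides, in electronic energy at B3LYP-D3(BJ)/6-31G(d)//B3LYP-D3(BJ)/def2-SVP in the gas phase, and then a -61.3 kcal/mol reaction energy between the separate, relaxed molecules of the two sides, in electronic energy at B3LYP-D3(BJ)/def2-TZVP//B3LYP-D3(BJ)/def2-SVP in the gas phase. Among the levels with another functional, the calculation has a -77.7 kcal/mol reaction energy between the separate, relaxed molecules of the two sides, in electronic energy at PBE0-D3(BJ)/def2-SVP//B3LYP-D3(BJ)/def2-SVP in the gas phase. Next stands a -71.4 kcal/mol reaction energy between the separate, relaxed molecules of the two sides, in electronic energy at ωB97M-V/def2-TZVP//B3LYP-D3(BJ)/def2-SVP in the gas phase. The list closes with a -75.4 kcal/mol reaction energy between the separate, relaxed molecules of the two sides, in electronic energy at ωB97X-D/def2-SVP//B3LYP-D3(BJ)/def2-SVP in the gas phase.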